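Start with the ring of `CC[C:13]1=[CH:1][CH:2]=[C:4](C)[CH2:6][CH2:8]1`, and you have six carbons to look at. Two of them, C6 and C8, are neighbouring methylene carbons, each with two hydrogens. Next to C6 stands C4, which carries the methyl group. Next to C8 stands C13, which carries the ethyl group. The other two ring atoms, C1 and C2, carry one hydrogen each and link C13 to C4. You can read two double bonds off the drawing of this ring: C13-C1 and C2-C4. Now the partner, `[CH2:9]=[CH2:5]`: two carbons, C9 and C5, joined by a double bond, with hydrogens alone on them and no group on either. Put the two side by side and you have the reaction as drawn: `CC[C:13]1=[CH:1][CH:2]=[C:4](C)[CH2:6][CH2:8]1.[CH2:9]=[CH2:5]>>CC[c:13]1[cH:1][cH:2][c:4](C)[cH:6][cH:8]1.[CH3:9][CH3:5]`.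

As drawn, from left to right, this step is a transfer of two hydrogens from a dihydroarene to an alkene, drawn as one step.

Follow the labels across the arrow. H6 sits on C6 on the left and on C9 on the right; H8 sits on C8 on the left and on C5 on the right. So H6-C6 and C8-H8 break, and H6-C9 and H8-C5 form: two bonds break, two form. C9-C5 drops to a single bond in `CC`. The ring of `CC[c:13]1[cH:1][cH:2][c:4](C)[cH:6][cH:8]1` still carries its methyl and ethyl groups, on C4 and C13.

Now walk along the path with these four bonds in view. Here the level is B3LYP-D3(BJ)/def2-SVP in the gas phase, energies are told in electronic energy and a barrier is measured from the complex of the two partners, save where something else is named. Bond orders are Wiberg bond orders in the IAO basis and charges are IAO charges. Keep your eye on H6 and H8 and on the carbons on either side of them: C6 and C9, C8 and C5. In the calculation, at 4% of the stretch of the path in which the bonds change, the electronic energy at B3LYP-D3(BJ)/def2-SVP in the gas phase is 11.0 kcal/mol above the complex of the two partners, with H6-C9 at 1.96 Å (bond order 0.05), H8-C5 at 1.95 Å (0.05), H6-C6 at 1.11 Å (0.89), C8-H8 at 1.10 Å (0.88). Look again at H6-C9, H8-C5, H6-C6 and C8-H8. At 50% of that stretch the energy is 27.2 kcal/mol, with H6-C9 at 1.50 Å (bond order 0.34), H8-C5 at 1.50 Å (0.34), H6-C6 at 1.27 Å (0.59), C8-H8 at 1.27 Å (0.59). The path goes on beyond the point at 50% of that stretch: the energy there is still 67.8 kcal/mol above the minimum at the product end of the path. For the step as a whole you get a -40.6 kcal/mol reaction energy in electronic energy between the minima at the two ends of the path at B3LYP-D3(BJ)/def2-SVP in the gas phase.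

Where does the transition state lie? The transition state comes at 52% of the stretch of the path in which the bonds change. And judged by the four bonds themselves? Early or late is judged here by the bond orders: on average the four forming and breaking bonds have come 41% of their way at the transition state (early under 40%, late over 60%), which makes it central; the place on the way, in per cent of the stretch, is a second measure. How high is the climb? The calculation gives a barrier that comes to 27.4 kcal/mol in electronic energy above the complex of the two partners at B3LYP-D3(BJ)/def2-SVP in the gas phase. Beside it stands a barrier that comes to 37.1 kcal/mol in electronic energy above the complex of the two partners at ωB97M-V/def2-TZVP//B3LYP-D3(BJ)/def2-SVP in the gas phase. The path has a single stage.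

Do the bonds change in step, or one after the other? Along the path H8-C5 and H6-C9 change together, and along the path H6-C6 and C8-H8 change together. And how do the two pairs stand at the transition state itself? At the transition state, H6-C9 and H8-C5 are about equally far along, and H6-C6 and C8-H8 are about equally far along at the transition state.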